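The acetyl group of `C[C:5](=[O:9])[CH:7]=[C:6]=[O:2]` sits directly on C7, which carries one hydrogen and is doubly bonded to the ketene carbon C6. The alkyne `CC[C:1]#[CH:4]` is terminal: C4 carries a hydrogen and C1 carries an ethyl group. The reaction as drawn is `C[C:5](=[O:9])[CH:7]=[C:6]=[O:2].CC[C:1]#[CH:4]>>CC[c:1]1[o:9][c:5](C)[cH:7][c:6](=[O:2])[cH:4]1`. As drawn, from left to right, this step is a [4+2] cycloaddition of an alpha-oxoketene with an alkyne to a 4H-pyran-4-one. In the alpha-oxoketene, C5 carries a methyl group, is doubly bonded to O9 and is singly bonded to C7. C6 has two neighbours, C7 and O2, each joined to it by a double bond. The four atoms O9, C5, C7 and C6 form a chain of alternating double and single bonds, with O9 and C6 at its ends. The alkyne offers the two carbons C1 and C4, joined by a triple bond. Two bonds form between the partners: O9-C1 joins the ketone oxygen to the ethyl-bearing alkyne carbon, and C6-C4 joins the ketene carbon to the hydrogen-bearing alkyne carbon. Within the chain, O9-C5 drops to a single bond, C7-C6 drops to a single bond, and C5-C7 rises to a double bond. C1-C4 passes from a triple bond to a double bond. The new ring is six-membered and holds one oxygen and five carbons. In it C1 bears the ethyl group, C5 the methyl group, C4 and C7 one hydrogen each, and C6 the exocyclic carbonyl oxygen O2. On geometries from B3LYP-D3(BJ)/def2-SVP throughout: electronic energies in the gas phase, with barriers from the separated molecules. At B3LYP-D3(BJ)/def2-SVP this step's barrier is 12.2 kcal/mol, at ωB97M-V/def2-TZVP 20.1 kcal/mol: a move by +7.9 kcal/mol. That move has a median of +7.4 kcal/mol in its class (127 steps computed alike) and runs from +6.1 kcal/mol to +8.2 kcal/mol in eight of ten: this step lies inside that span. What to allow for on a next step of this class computed alike: 1.3 kcal/mol around the barrier at B3LYP-D3(BJ)/def2-SVP with the class's median added, as in eight of ten or more of these steps. On this step itself 12.2 kcal/mol with the median added gives 19.6 kcal/mol, 0.5 kcal/mol from the 20.1 kcal/mol at ωB97M-V/def2-TZVP: within that allowance; taken as it is, the barrier at B3LYP-D3(BJ)/def2-SVP misses that at ωB97M-V/def2-TZVP by 7.9 kcal/mol; this step is itself among the 127 steps counted.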